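Which bonds have to be made and broken here, and between which atoms? Take the reaction as drawn: `C[S@:8]([CH2:9][C:5](c1cccc(C#N)c1)=[CH2:6])=[O:1]>>C[S:8][O:1][CH2:6][C:5](c1cccc(C#N)c1)=[CH2:9]`. The step drawn here, read from left to right, is a [2,3]-sigmatropic rearrangement of an allylic sulfoxide or selenoxide (the Mislow-Evans type). Look at the product side and you find one new bond, C6-O1, joining the oxygen to a methylene carbon. Which bond is gone? C9-S8, the link from sulfur to the other methylene carbon. What is the molecule on the left? You have a sulfoxide: S8 carries a methyl group, a double bond to O1, and C9, and the drawing gives S8 a defined configuration. C9 is attached to C5, and C5 is double-bonded to the terminal methylene carbon C6. C5 also carries a phenyl ring with a cyano group in the meta position. And the molecule on the right? You have an ester of a sulfenic acid: S8 has two neighbours, its methyl group and O1, and bears no stereo mark. O1 is bonded to C6. Along the chain, C5-C9 rises to a double bond, C6-C5 drops to a single bond, and S8-O1 drops to a single bond. What shape do the reacting atoms take at the transition state? They form a ring of five atoms. Both levels are run on one set of geometries, from B3LYP-D3(BJ)/def2-SVP; by reaction energy is meant the difference between the reactant and the product, each at its lowest located minimum; electronic energies in the gas phase are used throughout. The reaction energy of this step is -10.9 kcal/mol at B3LYP-D3(BJ)/def2-SVP, 2.2 kcal/mol at B3LYP-D3(BJ)/def2-TZVP; that is a shift of +13.1 kcal/mol; the two levels give the reaction energy opposite signs. Among the 139 steps counted for this class, the same change of level shifts the reaction energy by +11.6 kcal/mol in the median, by +6.5 kcal/mol to +13.0 kcal/mol in eight of ten; this step is among those counted and lies over that span. As to a further step of the class, the reaction energy at B3LYP-D3(BJ)/def2-TZVP is estimated as the one at B3LYP-D3(BJ)/def2-SVP plus 11.6 kcal/mol, with a margin of 5.1 kcal/mol, that span's farthest reach from its median; that margin is on the change of level alone. Worked on this step, -10.9 kcal/mol plus 11.6 kcal/mol makes 0.7 kcal/mol; at B3LYP-D3(BJ)/def2-TZVP the calculation gives 2.2 kcal/mol; 1.5 kcal/mol apart, inside the margin; since the margin is the span's longer side, a step beyond the end nearer the median can still lie inside it.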